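I start with the drawing, as I do with any substrate. `COC(OC)[C:5]1=[CH:2][CH2:3][N:8]=[N:7][CH2:6]1` is a six-membered ring holding two neighbouring nitrogens, N7 and N8, joined by a double bond. The dimethoxymethyl group sits on C5, an alkene carbon of the ring. C5 carries no hydrogen, and its ring neighbours are C2, the other alkene carbon, and the methylene carbon C6. The group therefore stands right next to C6, which holds N7. The second methylene carbon, C3, holds N8 and is bonded to C2.

What has to happen can be read from the products, the diene `[CH2:3]=[CH:2][C:5](=[CH2:6])C(OC)OC` and the nitrogen molecule `[N:8]#[N:7]`. C3-N8 breaks and C6-N7 breaks. C3-C2 rises to a double bond, C5-C6 rises to a double bond, and C2-C5 drops to a single bond. N7-N8 rises to a triple bond. The ring is gone, and the dimethoxymethyl group stays on C5.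

The saddle point of this step and the minima on both sides were optimised at B3LYP-D3(BJ)/def2-SVP, and each other level here is a single point on those geometries. A barrier quoted for this step is always a barrier at some level. How high is it at the geometry's own level? What do the other levels give for this saddle point? And how large is the reaction energy at each of them?

A word on the numbers: unless something else is named, an energy here is an electronic energy at B3LYP-D3(BJ)/def2-SVP in the gas phase, and a barrier is counted from the reactant at its lowest located minimum. The geometry's own level returns a barrier in electronic energy above the reactant at its lowest located minimum at B3LYP-D3(BJ)/def2-SVP in the gas phase that comes to 9.3 kcal/mol. A single point on those geometries then delivers a barrier in electronic energy above the reactant at its lowest located minimum at B3LYP/6-31G(d)//B3LYP-D3(BJ)/def2-SVP in the gas phase that comes to 9.6 kcal/mol. Next stands a barrier in electronic energy above the reactant at its lowest located minimum at PBE0-D3(BJ)/def2-TZVP//B3LYP-D3(BJ)/def2-SVP in the gas phase that comes to 12.7 kcal/mol. The remaining two levels share one method and differ in basis set. The first of the pair brings a barrier in electronic energy above the reactant at its lowest located minimum at ωB97X-D/def2-SVP//B3LYP-D3(BJ)/def2-SVP in the gas phase that comes to 14.8 kcal/mol. The second brings a barrier in electronic energy above the reactant at its lowest located minimum at ωB97X-D/def2-TZVP//B3LYP-D3(BJ)/def2-SVP in the gas phase that comes to 14.0 kcal/mol.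

Now the product side of the step, with the levels in the same order. The calculation starts here from a -28.7 kcal/mol reaction energy in electronic energy between the separate, relaxed molecules of the two sides at B3LYP-D3(BJ)/def2-SVP in the gas phase. The next single point yields a -30.8 kcal/mol reaction energy in electronic energy between the separate, relaxed molecules of the two sides at B3LYP/6-31G(d)//B3LYP-D3(BJ)/def2-SVP in the gas phase. After it comes a -24.6 kcal/mol reaction energy in electronic energy between the separate, relaxed molecules of the two sides at PBE0-D3(BJ)/def2-TZVP//B3LYP-D3(BJ)/def2-SVP in the gas phase. The pair that shares one method has a -26.0 kcal/mol reaction energy in electronic energy between the separate, relaxed molecules of the two sides at ωB97X-D/def2-SVP//B3LYP-D3(BJ)/def2-SVP in the gas phase for its first member. Its second member has a -31.8 kcal/mol reaction energy in electronic energy between the separate, relaxed molecules of the two sides at ωB97X-D/def2-TZVP//B3LYP-D3(BJ)/def2-SVP in the gas phase.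

Back to the barrier, since that is the number a chemist quotes. How large is the shift at each single point? Beginning with the same pair of names, set against B3LYP-D3(BJ)/def2-SVP, B3LYP/6-31G(d)//B3LYP-D3(BJ)/def2-SVP moves the barrier, counted from the reactant at its lowest located minimum, by 0.3 kcal/mol, which counts as about the same, both in electronic energy in the gas phase. Turning to the next level, set against B3LYP-D3(BJ)/def2-SVP, PBE0-D3(BJ)/def2-TZVP//B3LYP-D3(BJ)/def2-SVP raises the barrier, counted from the reactant at its lowest located minimum, by 3.4 kcal/mol, both in electronic energy in the gas phase. For the first of the last two, set against B3LYP-D3(BJ)/def2-SVP, ωB97X-D/def2-SVP//B3LYP-D3(BJ)/def2-SVP raises the barrier, counted from the reactant at its lowest located minimum, by 5.5 kcal/mol, both in electronic energy in the gas phase. And for the second of them, set against B3LYP-D3(BJ)/def2-SVP, ωB97X-D/def2-TZVP//B3LYP-D3(BJ)/def2-SVP raises the barrier, counted from the reactant at its lowest located minimum, by 4.7 kcal/mol, both in electronic energy in the gas phase.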